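Look at the groups beside the reacting atoms in this drawing: `CC[C@@H]1[C@@H]([N+](=O)[O-])[C@H:9]2[CH:7]=[N:1][C@:4]1(C)[N:5]=[N:8]2>>CC[C@@H]1[C@@H]([N+](=O)[O-])[CH:9]=[CH:7][N:1]=[C:4]1C.[N:8]#[N:5]`. As drawn, from left to right, this step is a retro-Diels-Alder loss of dinitrogen from the bicyclic adduct of an azine and an alkene. C4 carries a methyl group, N1, N5 and the ring carbon that bears the ethyl group. C9 carries one hydrogen, C7, N8 and the ring carbon that bears the nitro group. C7 has one hydrogen and a double bond to N1. The reactant has three bridges of two atoms each. One is the nitrogen pair N5 and N8, joined by a double bond; one is N1 and C7; one is the pair of saturated carbons with the ethyl and nitro groups. Those bridges meet at C4 and C9. In the step, C4-N5 breaks and N8-C9 breaks, and N5 and N8 leave as dinitrogen, joined by a triple bond. The organic product is a single six-membered ring. In it, C4-N1 rises to a double bond, C7-N1 drops to a single bond, and C9-C7 rises to a double bond. Barriers from the reactant at its lowest located minimum, in electronic energy, in the gas phase, on geometries optimised at B3LYP-D3(BJ)/def2-SVP. From M06-2X/def2-TZVP to ωB97M-V/def2-TZVP this step's barrier goes from 8.2 kcal/mol to 9.3 kcal/mol: by +1.1 kcal/mol. Of its class 376 steps are computed alike: for them that move has a median of +1.3 kcal/mol, and eight of ten lie between +1.2 kcal/mol and +1.5 kcal/mol: this step lies under the lower end of that span. For a next step of this class computed alike, add the class's median to its barrier at M06-2X/def2-TZVP and allow 0.2 kcal/mol either way for the barrier at ωB97M-V/def2-TZVP: of the steps counted, eight of ten or more bear that out. With nothing added this step's barriers at M06-2X/def2-TZVP and at ωB97M-V/def2-TZVP lie 1.1 kcal/mol apart; with the median added the sum reads 9.5 kcal/mol and misses by 0.2 kcal/mol: within the allowance; that allowance is the span's longer side from the median: a step can lie beyond the end nearer the median and within the allowance. This step belongs to the 376 steps counted.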